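In the furan `Br[c:3]1[cH:7][cH:4]o[cH:5]1` a bromine sits on C3, next to the oxygen-bound carbon C5, while the other oxygen-bound carbon, C4, has the unsubstituted C7 as its neighbour. In the enone `CC(=O)/[CH:2]=[CH:6]/Cl` the acetyl group stands on C2 and a chlorine on C6. Two bonds form in this step, C4-C6 and C5-C2. C7-C3 rises to a double bond, and C6-C2 drops to a single bond. The product `CC(=O)[C@H]1[C@H](Cl)[C@@H]2C=C(Br)[C@H]1O2` is a bicycle bridged by the oxygen. At the transition state the reacting atoms form a ring of six atoms, in the exo shape, with the acetyl carbonyl group s-cis to the reacting C6-C2 double bond.

The forecaster reasoned that the acetyl group makes the enone a better partner for the furan. It reasoned that the chlorine should change this activation only slightly. The bromine was expected to draw electron density out of the furan, which should make the climb somewhat harder than for the parent ring. For the reaction energy the forecaster argued that the gain from two new single bonds would be offset by the ring stabilisation that the furan gives up, so the release of energy should stay limited.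

A convention comes before any energy: the level is ωB97M-V/def2-TZVP//B3LYP-D3(BJ)/def2-SVP in the gas phase and the energies are given in electronic energy, unless something else is named; a barrier is counted from the separated molecules. For the saddle point the calculation finds an 18.9 kcal/mol barrier in electronic energy above the separated molecules at ωB97M-V/def2-TZVP//B3LYP-D3(BJ)/def2-SVP in the gas phase. The blind forecast of 21.0 kcal/mol for the barrier in electronic energy above the separated molecules at ωB97M-V/def2-TZVP//B3LYP-D3(BJ)/def2-SVP in the gas phase lies 2.1 kcal/mol over the calculated value. The two sides of the reaction are separated by a reaction energy of -16.1 kcal/mol in electronic energy between the separate, relaxed molecules of the two sides at ωB97M-V/def2-TZVP//B3LYP-D3(BJ)/def2-SVP in the gas phase. On this second quantity, the blind forecast of -12.0 kcal/mol for the reaction energy in electronic energy between the separate, relaxed molecules of the two sides at ωB97M-V/def2-TZVP//B3LYP-D3(BJ)/def2-SVP in the gas phase lies 4.1 kcal/mol over the calculated value.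

The same saddle point carries other values in other kinds of energy. With the vibrations at rest included, going from electronic energy to electronic energy with zero-point energy at B3LYP-D3(BJ)/def2-SVP in the gas phase raises the barrier, counted from the separated molecules, by 1.2 kcal/mol. The thermal step comes next: going from electronic energy to enthalpy at B3LYP-D3(BJ)/def2-SVP in the gas phase moves the barrier, counted from the separated molecules, by 0.6 kcal/mol, which counts as about the same. The free energy of activation is the difference in free energy between the transition state and its reference, enthalpy and entropy combined at a stated temperature and standard state. In its harmonic form the climb comes out as a 33.5 kcal/mol barrier in free energy (harmonic, 1 atm) above the separated molecules at ωB97M-V/def2-TZVP//B3LYP-D3(BJ)/def2-SVP in the gas phase. Treating the low modes after Grimme yields a 34.3 kcal/mol barrier in free energy (low modes after Grimme, 1 atm) above the separated molecules at ωB97M-V/def2-TZVP//B3LYP-D3(BJ)/def2-SVP in the gas phase. Changing the standard state as well leaves a 32.4 kcal/mol barrier in free energy (low modes after Grimme, 1 M) above the separated molecules at ωB97M-V/def2-TZVP//B3LYP-D3(BJ)/def2-SVP in the gas phase.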